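`C=[C:5]([OH:9])/[C:4](C)=[C:7](/N)O`

Question: for the shift of the hydroxyl oxygen O9 from C5 to C7 in `C=[C:5]([OH:9])/[C:4](C)=[C:7](/N)O`, how high is the barrier, how long are the two changing carbon-oxygen bonds at the saddle point, and where on the path does the saddle point lie?

The forecaster could see the drawn structures, the list of bonds that change, and the method to be used. It could see no energy, no length and no bond order from the calculation. The drawings say this much. In the reactant O9 is bonded to C5, which also carries a terminal methylene group. C5 is joined to C4, which bears a methyl group, and C4 is joined to C7, which bears an amino group and a hydroxyl group. In the product `C=[C:5]=[C:4](C)[C:7](N)(O)[OH:9]` the oxygen sits on C7. C7-O9 forms and C5-O9 breaks. C5-C4 rises to a double bond, and C7-C4 drops to a single bond. The reacting atoms C5, C4, C7 and O9 close a ring of four atoms at the transition state.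

The forecaster reasoned that a four-centred shift of this kind should be geometrically uncomfortable, so that the barrier should be large. It thought that the oxygen would have to bridge the two ends of the three-carbon unit while the carbon chain would be pushed toward the linear shape of an allene. The forecaster argued that the amino and hydroxyl groups on C7 should allow a polarised transition state, with negative charge on O9 and a cation-like carbon unit supported by the lone pairs. It expected this help to bring the barrier down from what a bare hydrocarbon shift would demand, while the loss of conjugation and the four-centred arrangement would keep it high. For the geometry, the forecaster pictured the oxygen roughly midway between the two carbons, with both bonds expected to be well stretched and the breaking one expected to be somewhat shorter than the forming one. The forecaster judged that bond making and bond breaking should be nearly balanced, so that the transition state should be central.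

Now the computed geometry, beginning with the bond that forms. The optimised saddle point has C7-O9 at 1.81 Å at the transition state, on the way to C7-O9 at 1.41 Å at the product end of the path. The blind forecast of 2.10 Å for C7-O9 at the transition state came out 0.29 Å too long. The other carbon-oxygen bond starts with C5-O9 at 1.39 Å at the reactant end of the path, and the saddle point has C5-O9 at 1.78 Å at the transition state. For this length, the forecast of 1.95 Å for C5-O9 came out 0.17 Å too long.

The next question is how far each bond has changed. A convention is needed here: by bond order is meant the Wiberg bond order in the IAO basis, by charge the IAO charge, at B3LYP-D3(BJ)/def2-SVP. In the calculation, C7-O9 has made 50% of its change in bond order at the transition state, and C5-O9 has made 51% of its change in bond order. The two values go with a synchronicity of 0.99 at the transition state. On the place of the saddle point along the path, the blind forecast that the transition state would be central holds: this is a central transition state.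

The height remains. For the energies, barriers are counted from the minimum at the reactant end of the path; unless something else is named they are given in electronic energy, in the gas phase, at ωB97M-V/def2-TZVP//B3LYP-D3(BJ)/def2-SVP. The reaction itself has a reaction energy in electronic energy between the minima at the two ends of the path at ωB97M-V/def2-TZVP//B3LYP-D3(BJ)/def2-SVP in the gas phase that comes to 18.7 kcal/mol. The climb to the four-membered saddle point comes out as a barrier in electronic energy above the minimum at the reactant end of the path at ωB97M-V/def2-TZVP//B3LYP-D3(BJ)/def2-SVP in the gas phase that comes to 68.1 kcal/mol. The blind forecast of 40.0 kcal/mol for the barrier in electronic energy above the minimum at the reactant end of the path at ωB97M-V/def2-TZVP//B3LYP-D3(BJ)/def2-SVP in the gas phase came out 28.1 kcal/mol too low.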